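At the reactant end of the path stands the acyl azide `CC(C)[C@@H:3](C1CCC1)[C:5](=O)[N:8]=[N+:6]=[N-:7]`, each of its bonds as drawn. The stereocentre C3 carries a hydrogen, an isopropyl group and a cyclobutyl group, and its fourth bond runs to the carbonyl carbon C5. C5 holds the oxygen by a double bond and is joined by a single bond to N8, the inner end of a chain of three nitrogens, N8, N6 and N7. In that chain N8 and N6 share a double bond, as do N6 and N7; N6 bears the formal positive charge and N7 the formal negative one. The step as drawn is `CC(C)[C@@H:3](C1CCC1)[C:5](=O)[N:8]=[N+:6]=[N-:7]>>CC(C)[C@@H:3](C1CCC1)[N:8]=[C:5]=O.[N:6]#[N:7]`. As drawn, from left to right, this step is a Curtius rearrangement. Reading the two sides against each other gives the list of changes. C3-C5 breaks, N8-N6 breaks and C3-N8 forms, so C3 ends up on the nitrogen in place of the carbon that it started on. C5-N8 rises to a double bond, which leaves C5 doubly bonded to both N8 and the oxygen. N6 and N7 depart as a separate molecule, `[N:6]#[N:7]`, in which the two atoms share a triple bond. Several things are open. Where along the path does the transition state lie? How high is the barrier to it? Do the bonds change together or one after the other? Two conventions apply from here on. The level is B3LYP-D3(BJ)/def2-SVP in the gas phase and the energies are given in electronic energy, unless something else is named; a barrier is counted from the minimum at the reactant end of the path. The bond orders are of Wiberg's kind, in the IAO basis and the charges are IAO charges. The place to start is the stretch of the path in which the bonds change, and the three contacts to look at are C3 with N8, C3 with C5, and N8 with N6. At 1% of the stretch of the path in which the bonds change the electronic energy at B3LYP-D3(BJ)/def2-SVP in the gas phase is 12.2 kcal/mol above the minimum at the reactant end of the path, with C3-N8 at 2.40 Å (bond order 0.02), C3-C5 at 1.54 Å (0.93), N8-N6 at 1.39 Å (1.26). The next place to look at is the saddle point, with the same three contacts in view. The transition state comes at 22% of the stretch of the path in which the bonds change. Judged by how far the bond changes have come, the transition state is early. How high does the climb reach, and where do the three contacts stand there? At 22% of the stretch of the path in which the bonds change the electronic energy at B3LYP-D3(BJ)/def2-SVP in the gas phase is 33.1 kcal/mol above the minimum at the reactant end of the path, with C3-N8 at 2.21 Å (bond order 0.15), C3-C5 at 1.60 Å (0.76), N8-N6 at 1.78 Å (0.50). For the barrier itself, the calculation finds a barrier in electronic energy above the minimum at the reactant end of the path at B3LYP-D3(BJ)/def2-SVP in the gas phase that comes to 33.1 kcal/mol. Beside it stands a barrier in electronic energy above the minimum at the reactant end of the path at ωB97M-V/def2-TZVP//B3LYP-D3(BJ)/def2-SVP in the gas phase that comes to 25.5 kcal/mol. That leaves the question of sequence among the bonds, and the bond to ask about is the one between the two nitrogens N8 and N6. N8-N6 reaches half of its change at 16% of the stretch of the path in which the bonds change. The two bonds at C3 are the comparison to make for N8-N6. Along the path C3-N8 lags behind N8-N6, and along the path N8-N6 changes before C3-C5. How many stages does the energy profile have? The path runs in one stage. On the far side of the saddle point, the contacts to watch are those of C3 with C5 and with N8, along with the gap between N8 and N6. At 97% of the stretch of the path in which the bonds change the electronic energy at B3LYP-D3(BJ)/def2-SVP in the gas phase is 26.3 kcal/mol below the minimum at the reactant end of the path, with C3-N8 at 1.52 Å (bond order 0.87), C3-C5 at 2.13 Å (0.06), N8-N6 at 2.77 Å (0.01). At 97% of that stretch the path is not yet at its end: the energy there lies 21.7 kcal/mol above the minimum at the product end of the path. The step has a reaction energy of -48.0 kcal/mol in electronic energy between the minima at the two ends of the path at B3LYP-D3(BJ)/def2-SVP in the gas phase. This step's reaction energy is better taken from ωB97M-V/def2-TZVP, which on the same geometries gives -55.6 kcal/mol.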